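The diene `C[C:8]([CH:4]=[CH2:9])=[CH2:5]` carries a methyl group on C8, and the diene `CS(=O)(=O)[C:8]([CH:4]=[CH2:9])=[CH2:5]` carries a methylsulfonyl group at that same atom. The dienophile `O=C[C:2](F)=[CH2:7]` bears a fluorine and a formyl group on C2, while C7 is a bare methylene end. Drawn as `C[C:8]([CH:4]=[CH2:9])=[CH2:5].O=C[C:2](F)=[CH2:7]>>C[C:8]1=[CH:4][CH2:9][C@:2](F)(C=O)[CH2:7][CH2:5]1`, the methyl member forms C9-C2 and C5-C7 and closes a six-membered ring. In the drawing, C4-C8 rises to a double bond, while C9-C4, C8-C5 and C2-C7 each drop to a single bond. The methylsulfonyl member forms the same two bonds. The group that varies stands on C8, an atom that forms no new bond, and C8 is bonded to C5, a reacting atom at one end of the diene.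

The forecaster reasoned that the fluorine and the formyl group would leave the dienophile electron poor and that the diene would donate into it. A methyl group on C8 should act as a mild donor and push density towards C5. The forecaster expected the methylsulfonyl group to pull density out of the diene and to weaken the charge transfer between the partners. The forecaster concluded that the methyl member would have the lower barrier and that a clear gap would separate the two members.

Energies are given in electronic energy at ωB97M-V/def2-TZVP//B3LYP-D3(BJ)/def2-SVP in the gas phase and a barrier is counted from the separated molecules, unless something else is named. On the order of the two barriers, the blind forecast that the methyl member would have the lower barrier does not hold: the barrier in electronic energy above the separated molecules at ωB97M-V/def2-TZVP//B3LYP-D3(BJ)/def2-SVP in the gas phase for the methylsulfonyl member, 13.8 kcal/mol, is lower than that for the methyl member, 17.0 kcal/mol. The blind forecast of 4.0 kcal/mol for the gap by which the methyl member would lie below the other, both barriers taken in electronic energy above the separated molecules at ωB97M-V/def2-TZVP//B3LYP-D3(BJ)/def2-SVP in the gas phase, came out 7.2 kcal/mol too large. The barrier in electronic energy above the separated molecules at ωB97M-V/def2-TZVP//B3LYP-D3(BJ)/def2-SVP in the gas phase of the methylsulfonyl member lies 3.2 kcal/mol below that of the methyl member.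

The methyl member's transition state is endo, with the formyl group s-cis to the C2-C7 double bond and the reacting atoms in a ring of six atoms; the methylsulfonyl member's transition state is endo, with its formyl group s-cis to the C2-C7 double bond and its reacting atoms in a ring of six atoms. The question now goes to C5-C7, the new bond at the atom bonded to C8, and then to C9-C2. The charges are IAO charges and the bond orders are of Wiberg's kind, in the IAO basis, at B3LYP-D3(BJ)/def2-SVP. At the transition state of the methyl member, C5-C7 is further along than C9-C2, and at the transition state of the methylsulfonyl member, C5-C7 is further along than C9-C2. The transition state is early in both members. The two members are about the same in the share of its change in bond order that C9-C2 has made, the share of its change in bond order that C5-C7 has made, the charge on C9, the charge on C5 and the charge on C7, all at the transition state. At C2, the atom that carries the fluorine and the formyl group, the charge on C2 at the transition state of the methylsulfonyl member, 0.25 e, is more positive than that at the transition state of the methyl member, 0.22 e.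

The step ends in the ring `CC1=CC[C@](F)(C=O)CC1` for the methyl member and in the ring `CS(=O)(=O)C1=CC[C@@](F)(C=O)CC1` for the methylsulfonyl member. For the whole step, the reaction energy in electronic energy between the separate, relaxed molecules of the two sides at ωB97M-V/def2-TZVP//B3LYP-D3(BJ)/def2-SVP in the gas phase for the methylsulfonyl member, -53.3 kcal/mol, is lower than that for the methyl member, -50.0 kcal/mol. Read at the level of the geometries, the barrier in electronic energy above the separated molecules at B3LYP-D3(BJ)/def2-SVP in the gas phase for the methyl member, 8.7 kcal/mol, is higher than that for the methylsulfonyl member, 5.6 kcal/mol.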